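Which bonds change in `C/[C:2](C1OCCO1)=[S+:7]\[O-:8].C[C:4]#[C:3]Br>>C[C@:2]1(C2OCCO2)[S:7][O:8][C:4](C)=[C:3]1Br`, and how high is the barrier of this step?

Two bonds have to be made, C2-C3 and O8-C4, and no atom leaves either partner. Nothing has to break outright: C2-S7 drops to a single bond, and C3-C4 drops to a double bond. S7-O8 is drawn single on both sides. In `C/[C:2](=[S+:7]\[O-:8])C1OCCO1`, C2 carries a methyl group and a dioxolane ring, attached through the ring carbon that stands between the two oxygens, and it is double-bonded to S7. S7 bears a formal positive charge and is joined to O8, which bears a formal negative charge. C2, S7 and O8 thus make a chain of three atoms whose open ends are C2 and O8. In `C[C:4]#[C:3]Br`, the triple bond C3-C4 has bromine on C3 and a methyl group on C4. The ends of the chain meet the ends of the triple bond: C2 joins C3, the carbon with bromine, and O8 joins C4, the carbon with the methyl group.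

Counting neighbours gives the product. C2 goes from three neighbours to four: the methyl carbon, the dioxolane carbon, S7 and C3. These four are all different, so C2 is a stereocentre. C3 and C4 each go from two neighbours to three, and a double bond remains between them. O8 goes from one neighbour to two, S7 keeps its two, C2 and O8, and the formal charges on S7 and O8 are gone as drawn. The product `C[C:4]1=[C:3](Br)[C@@:2](C)(C2OCCO2)[S:7][O:8]1` therefore holds a new ring of five atoms, C2, S7, O8, C4 and C3, and the dioxolane ring stays unchanged as a substituent on C2. At the saddle point of this step the reacting atoms form a ring of five atoms. What remains is the height of that saddle point.

No structure was relaxed in a solvent: each number there rests on single points at the gas-phase geometries and is set against the gas phase; energies are electronic, at B3LYP-D3(BJ)/def2-SVP, the barrier counted from the complex of the two partners; 0.5 kcal/mol or less counts as about the same. For this step the calculation finds a barrier of 21.8 kcal/mol in the gas phase. With the conductor-like model, acetonitrile raises the barrier by 1.2 kcal/mol; toluene raises it by 0.7 kcal/mol. With SMD, acetonitrile raises the barrier by 0.7 kcal/mol; toluene raises it by 0.3 kcal/mol: the second counts as about the same as in the gas phase. Which of the two continuum models is used, the conductor-like one or SMD, moves the barrier by no more than 0.5 kcal/mol for either solvent. Charges are IAO charges. The labelled atoms are C2, C3, C4, S7 and O8, the atoms of the new ring as drawn: C2-C3 and O8-C4 form there, C2-S7 drops to a single bond, C3-C4 drops to a double bond, and S7-O8 is drawn single on both sides. The labelled atoms bear 0.33 e less charge, whatever its sign, at the transition state than at the reactant end of the path. Take 100 steps computed alike whose labelled atoms bear over 0.10 e less charge, signs aside, at the transition state: acetonitrile in the conductor-like model lowers the barrier in 31 of them, leaves it about the same in 35 and raises it in 34; this step is among the 34 with the higher barrier; in SMD acetonitrile raises this step's barrier. The def2-SVP basis is too small for the bonds of oxidised sulfur. This step's gas-phase barrier is better taken from ωB97M-V/def2-TZVP, which on the same geometries gives 29.2 kcal/mol.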